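`CC[B:6](CC)[CH2:7]/[CH:4]=[CH:9]/OC(F)(F)F>>CC[B:6](CC)[C@@H:9](OC(F)(F)F)[CH:4]=[CH2:7]`

`CC[B:6](CC)[CH2:7]/[CH:4]=[CH:9]/Cl>>CC[B:6](CC)[C@H:9](Cl)[CH:4]=[CH2:7]`

As drawn, from left to right, either reaction is a 1,3-borotropic shift of an allylboron compound.

Both reactions share one boron centre and one three-carbon chain. In each reactant, B6 bears two ethyl groups, which take no part in the bond changes, and the methylene carbon C7. C7 is joined to C4, and C4 is joined by a double bond to C9. The boron atom stands on one end of the allyl unit made of C7, C4 and C9, and it passes to the other end in a single drawn step: the new bond B6-C9 forms and B6-C7 breaks. Within the chain, C7-C4 rises to a double bond and C4-C9 drops to a single bond. The one group changed stands on C9, an atom that gains a bond. In the trifluoromethoxy member, C9 carries a trifluoromethoxy group, attached through its oxygen; in the chloro member, C9 carries a chlorine atom. This group stays on C9, and no bond to it forms or breaks. In each product, C9 bears B6, one hydrogen, the group and a vinyl unit made of C4 and the terminal methylene carbon C7.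

The zero of both barriers is the reactant at its lowest located minimum; every barrier below is an electronic energy in the gas phase; gaps of 1.0 kcal/mol or less are left uncalled; each structure is the one optimised at B3LYP-D3(BJ)/def2-SVP, whatever the level of its energy. At B3LYP/def2-SVP the calculation gives 16.7 kcal/mol for the trifluoromethoxy member and 18.2 kcal/mol for the chloro member; the trifluoromethoxy member's is the lower by 1.5 kcal/mol. The barriers at B3LYP-D3(BJ)/def2-SVP are 14.5 kcal/mol for the trifluoromethoxy member and 15.1 kcal/mol for the chloro member; the gap, 0.6 kcal/mol, is too close to call. The barriers move by -2.2 kcal/mol for the trifluoromethoxy member and by -3.1 kcal/mol for the chloro member between B3LYP/def2-SVP and B3LYP-D3(BJ)/def2-SVP; with its sign, as the chloro member's barrier less the trifluoromethoxy member's, the gap reads +1.5 kcal/mol and then +0.6 kcal/mol: a move of 0.9 kcal/mol. Across 90 counted pairs of 91 reactions in this class, barriers move by 2.5 kcal/mol in the median, gaps by 0.8 kcal/mol, each taken without its sign; in eight of ten pairs the gap moves by 1.1 kcal/mol at most; counted over the 57 pairs whose gap is called at B3LYP/def2-SVP: the same order at B3LYP-D3(BJ)/def2-SVP in 52, the other order in none, too close to call in 5; this pair is among those counted. When a further pair of the class is taken up, what the gap is at B3LYP/def2-SVP serves as the estimate at B3LYP-D3(BJ)/def2-SVP, and 1.1 kcal/mol is what eight of ten keep within; against a gap's 0.8 kcal/mol, a barrier's own median move is 2.5 kcal/mol: twice as much or more; how true either level is lies outside these numbers. For this pair the gap's move is 0.9 kcal/mol: within the 1.1 kcal/mol of eight in ten; the trifluoromethoxy member has the lower barrier at B3LYP/def2-SVP; at B3LYP-D3(BJ)/def2-SVP the two are too close to call.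

How often such an estimate holds was counted on some computed cases of the class; for further cases it may hold less often.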